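Let us start with what is drawn on the board, the ring of four atoms in the propanoyl member, `CCC(=O)[C:3]1=[CH:7][O:1][C:8]1(C)C`. Two methyl groups stand on C8, C7 carries one hydrogen, and the propanoyl group stands on C3. Now we write the trimethylsilyl member beneath it, `C[Si](C)(C)[C:3]1=[CH:7][O:1][C:8]1(C)C`. The ring and the two methyl groups are unchanged; the one difference is the group on C3.

Next we draw the reaction for the propanoyl member, `CCC(=O)[C:3]1=[CH:7][O:1][C:8]1(C)C>>CCC(=O)[C:3]([CH:7]=[O:1])=[C:8](C)C`. O1-C8 breaks and the ring opens. C3-C8 rises to a double bond, O1-C7 rises to a double bond, and C7-C3 drops to a single bond. The group that we vary therefore stands on an atom next to C8, one end of the breaking bond, and C3 is itself an end of C3-C8 and of C7-C3.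

That leaves us with some open questions. How high is the barrier in each member? How long is the breaking bond at each transition state, and how far has it come? Where does each step end?

We begin with the energies, and we settle our terms here: read every energy as electronic energy at ωB97M-V/def2-TZVP on geometries from B3LYP-D3(BJ)/def2-SVP in the gas phase unless the sentence names something else, and every barrier as measured from the reactant at its lowest located minimum. Now for the exchange of the group on C3: going from the propanoyl member to the trimethylsilyl member raises the barrier in electronic energy above the reactant at its lowest located minimum at ωB97M-V/def2-TZVP//B3LYP-D3(BJ)/def2-SVP in the gas phase by 3.9 kcal/mol, from 23.5 kcal/mol to 27.4 kcal/mol.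

Let us put the two transition states side by side and take the one breaking bond. How long is it at each saddle point? O1-C8 at the transition state of the propanoyl member, 2.13 Å, is longer than that bond at the transition state of the trimethylsilyl member, 2.09 Å.

We turn to bond orders, and for these the bond orders are of Wiberg's kind, in the IAO basis, at B3LYP-D3(BJ)/def2-SVP. What share of its change has O1-C8 made at each saddle point? The share of its change in bond order that O1-C8 has made at the transition state of the propanoyl member, 63%, and that at the transition state of the trimethylsilyl member, 60%, are about the same. As for the place of these saddle points along the path, the transition state is late in both members.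

Then we look at where the paths end, at `CCC(=O)C(C=O)=C(C)C` and at `CC(C)=C(C=O)[Si](C)(C)C`. The reaction energy in electronic energy between the reactant and the product, each at its lowest located minimum at ωB97M-V/def2-TZVP//B3LYP-D3(BJ)/def2-SVP in the gas phase for the propanoyl member, -12.9 kcal/mol, and that for the trimethylsilyl member, -12.6 kcal/mol, are about the same.

We close with the level that supplied the geometries: the barrier in electronic energy above the reactant at its lowest located minimum at B3LYP-D3(BJ)/def2-SVP in the gas phase for the propanoyl member, 19.7 kcal/mol, is lower than that for the trimethylsilyl member, 24.0 kcal/mol.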